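Look at the two reactants as drawn: `[H]/[N:6]=[CH:9]/[C:2]1(N)O[C:5]1(C)C` and `[H][H]`. You see a three-membered ring made of C2, C5 and an oxygen. C5 carries two methyl groups. C2 carries an amino group and the carbon C9, and C9 is doubly bonded to the nitrogen N6, which bears one hydrogen. The partner is simply the hydrogen molecule, Ha joined to Hb.

What has to happen to reach `C[CH:5](C)O/[C:2](N)=[CH:9]/[NH2:6]`? C5-Ha forms and N6-Hb forms. Ha-Hb breaks, and C5-C2 breaks, which opens the small ring while the oxygen stays bonded to both carbons. N6-C9 drops to a single bond, and C2-C9 rises to a double bond. At the saddle point the reacting atoms form a ring of six atoms.

What would you expect without a computer? The forecaster reasoned that C5 could take up positive charge next to its two methyl groups and the oxygen, so that Ha should arrive there as a hydride. It reasoned that the basic nitrogen N6 should take Hb as a proton, and that the amino group on C2 should push charge toward that nitrogen. On this reasoning N6-Hb was expected to change before C5-Ha. The forecaster pictured two stages through one saddle, and it thought the carbon-hydrogen bond would develop along with the ring opening once the hydrogen molecule was stretched. The transition state was expected to be central. The forecaster thought that adding the hydrogen molecule would be costly, and that opening the small ring and the substitution should bring the cost down to the value it named.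

Now walk along the computed path. Two conventions before you start: unless something else is named, an energy here is an electronic energy at B3LYP-D3(BJ)/def2-SVP in the gas phase, and a barrier is counted from the complex of the two partners. Also, by bond order is meant the Wiberg bond order in the IAO basis.

Where do the atoms stand near the reactant end? In the calculation, at 3% of the stretch of the path in which the bonds change the electronic energy at B3LYP-D3(BJ)/def2-SVP in the gas phase is 18.3 kcal/mol above the complex of the two partners, with C5-Ha at 2.31 Å (bond order 0.01), N6-Hb at 2.23 Å (0.02), Ha-Hb at 0.76 Å (0.97), C5-C2 at 1.65 Å (0.76).

Which bond moves ahead of the others from here? Along the path C5-Ha lags behind C5-C2, and along the path C5-C2 changes before N6-Hb. For the hydrogen molecule itself, along the path Ha-Hb lags behind C5-C2. So the guess that the carbon-hydrogen bond would develop along with the ring opening, once the hydrogen molecule was stretched, does not hold.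

And the two new bonds to hydrogen, relative to each other? The blind forecast that N6-Hb would change before C5-Ha along the path stays open: the calculation does not settle it.

Next question: does the path fall into separate parts? The forecast that the path would run in two stages does not hold: along the path the bonds change in one stage.

Where is the top? The transition state lies at 74% of the stretch of the path in which the bonds change. On its character, the blind forecast that the transition state would be central holds: judged by how far the bond changes have come, the transition state is central.

How high is it? The path's summit corresponds to a barrier of 53.3 kcal/mol in electronic energy above the complex of the two partners at B3LYP-D3(BJ)/def2-SVP in the gas phase. A single-point energy on the same geometries yields a barrier of 63.4 kcal/mol in electronic energy above the complex of the two partners at ωB97M-V/def2-TZVP//B3LYP-D3(BJ)/def2-SVP in the gas phase. Set against the computed height, the blind forecast of 36.0 kcal/mol for the barrier in electronic energy above the complex of the two partners at B3LYP-D3(BJ)/def2-SVP in the gas phase was 17.3 kcal/mol too low.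

Finally, turn to the product end of the path and look at the same lengths and bond orders there: at 97% of the stretch of the path in which the bonds change the electronic energy at B3LYP-D3(BJ)/def2-SVP in the gas phase is 23.0 kcal/mol above the complex of the two partners, with C5-Ha at 1.20 Å (bond order 0.86), N6-Hb at 1.15 Å (0.85), Ha-Hb at 1.52 Å (0.05), C5-C2 at 2.01 Å (0.08).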